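I start with the drawing of `C=C/[CH:5]=[N+:1](/C)[CH2-:3]`. N1 stands in the middle and carries a methyl group and the formal plus charge. C3 is a bare methylene end with the formal minus charge. C5 is double-bonded to N1, holds one hydrogen and carries the vinyl group. One end of this dipole is bare and the other end is substituted.

Then the partner, `C/[CH:2]=[CH:8]/OC(F)(F)F`. C2 carries a methyl group. C8 carries the trifluoromethoxy group through its oxygen. Each of these two carbons also holds one hydrogen.

I commit to the pairing as drawn: `C=C/[CH:5]=[N+:1](/C)[CH2-:3].C/[CH:2]=[CH:8]/OC(F)(F)F>>C=C[C@@H:5]1[N:1](C)[CH2:3][C@H:2](C)[C@H:8]1OC(F)(F)F`. C5 meets C8, and C3 meets C2. Two bonds form, C5-C8 and C3-C2. The product has a five-membered ring of N1, C3, C2, C8 and C5. N1 ends up neutral, with its methyl group still on it. In the vinyl, ethyl and methyl members, C5-N1 drops to a single bond and C8-C2 drops to a single bond. For those same three members the reacting atoms form a ring of five atoms at the transition state.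

Now the variation. The alkene stays the same in all four members. C3 and the methyl group on N1 stay the same too. One position changes: the group on C5. That group sits directly on a reacting atom. Here are the other three dipoles. The ethyl member has `[CH2-]/[N+](C)=C\CC`. The methyl member has `[CH2-]/[N+](C)=C\C`. The acetyl member has `[CH2-:3]/[N+:1](C)=[CH:5]\[C:9](C)=O`.

I sort them by the atom attached to C5. Ethyl and methyl put a saturated carbon there, and ethyl extends methyl by one carbon. Vinyl and acetyl put a carbon there that carries a double bond. In vinyl that double bond goes to carbon. In acetyl it goes to oxygen, with C9 as the carbonyl carbon and a methyl group on C9. That gives me two pairs, drawn side by side.

Now the expectation from the drawings alone. The forecaster reasoned that the group on C5 would set the ranking. It judged that methyl would perturb the dipole little and would offer the alkene little resistance. The methyl member should therefore come lowest. The forecaster thought that ethyl would behave electronically like methyl. Its extra carbon should get in the way of the incoming alkene slightly more, and ethyl would sit just above methyl. The forecaster reasoned that vinyl would spread the charge of the dipole along a longer chain. That delocalization would be partly broken as C5 binds C8, and the barrier should go up with that cost. The forecaster argued that acetyl would be the strongest case of the same effect. The carbonyl should give a strongly stabilized dipole, and that conjugation would be lost at the transition state. It also reasoned that this electron-poor dipole would pair less well with the alkene. The expected rising order would be methyl, ethyl, vinyl, acetyl.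

Now I need energies. Here the level is ωB97M-V/def2-TZVP//B3LYP-D3(BJ)/def2-SVP in the gas phase, energies are told in electronic energy and a barrier is measured from the separated molecules, save where something else is named.

Concerning the barriers, the blind forecast that the barriers would rise in the order the methyl member, the ethyl member, the vinyl member and the acetyl member holds as far as the calculation tells them apart: in rising order of the barrier in electronic energy above the separated molecules at ωB97M-V/def2-TZVP//B3LYP-D3(BJ)/def2-SVP in the gas phase: the ethyl member, 0.7 kcal/mol, and the methyl member, 0.7 kcal/mol, and the vinyl member, 1.0 kcal/mol, about the same; the acetyl member, 5.0 kcal/mol. Across the four I note a range of 4.3 kcal/mol between the lowest and the highest value of the barrier in electronic energy above the separated molecules at ωB97M-V/def2-TZVP//B3LYP-D3(BJ)/def2-SVP in the gas phase in the series.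

Which other quantity moves across the members? I take the reaction energy. In rising order of the reaction energy in electronic energy between the separate, relaxed molecules of the two sides at ωB97M-V/def2-TZVP//B3LYP-D3(BJ)/def2-SVP in the gas phase: the ethyl member, -74.9 kcal/mol, and the methyl member, -74.4 kcal/mol, about the same; the vinyl member, -69.7 kcal/mol; the acetyl member, -56.6 kcal/mol.

Next comes the geometry at the saddle point. I keep the two new bonds apart and start with the one on the carbon that bears the varied group. In rising order of the length of C5-C8 at the transition state: the methyl member, 2.39 Å, and the ethyl member, 2.41 Å, and the vinyl member, 2.42 Å, about the same; the acetyl member, 2.48 Å. The bond at the bare end comes next. In rising order of the length of C3-C2 at the transition state: the acetyl member, 2.20 Å; the vinyl member, 2.34 Å; the methyl member, 2.51 Å, and the ethyl member, 2.54 Å, about the same.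

Lengths are one view, and I want a second one. Bond orders are Wiberg bond orders in the IAO basis, at B3LYP-D3(BJ)/def2-SVP.

I stay with the bond at the bare end. In rising order of the share of its change in bond order that C3-C2 has made at the transition state: the ethyl member, 22%, and the methyl member, 24%, about the same; the vinyl member, 30%; the acetyl member, 38%.

Now I go back to the bond on the substituted carbon, two members at a time. In the calculation, C5-C8 has covered 25% of the way to its product bond order at the transition state of the vinyl member, and C5-C8 has covered 23% of the way to its product bond order at the transition state of the ethyl member. For the remaining pair, C5-C8 has covered 24% of the way to its product bond order at the transition state of the methyl member, and C5-C8 has covered 24% of the way to its product bond order at the transition state of the acetyl member.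

I set the two bonds of the saturated pair beside each other. At the transition state of the methyl member, C5-C8 and C3-C2 are about equally far along, and C5-C8 and C3-C2 are about equally far along at the transition state of the ethyl member.

One thing remains, the place of the saddle point on the path. The transition state is early in all four members.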